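`O=[C:2]1[CH2:4][C:8](c2ncco2)=[C:7](c2ccccc2)[CH2:9][O:6]1`

Note to self: read the ring before any energy. C2 is the carbonyl carbon of a cyclic ester, six-membered as drawn: C2, C4, C8, C7, C9, O6. C8 carries a five-membered ring with one nitrogen and one oxygen, attached through the carbon between those two heteroatoms. C7 carries a phenyl group. So both groups stand on the ring double bond C8-C7, and neither stands on a carbon of a bond that breaks. C4 and C9 are plain methylene carbons: C4 lies between the carbonyl carbon and C8, and C9 lies between C7 and the ring oxygen O6.

The step as drawn: `O=[C:2]1[CH2:4][C:8](c2ncco2)=[C:7](c2ccccc2)[CH2:9][O:6]1>>O=[C:2]=[O:6].c1ccc([C:7]([C:8](c2ncco2)=[CH2:4])=[CH2:9])cc1`. As drawn, from left to right, this step is a retro-hetero-Diels-Alder loss of carbon dioxide from a 3,6-dihydro-2-pyranone to a diene.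

Going through the labels, C4-C2 breaks and C9-O6 breaks. O6-C2 rises to a double bond, which frees carbon dioxide. On the carbon chain that stays, C8-C7 drops to a single bond, C4-C8 rises to a double bond and C7-C9 rises to a double bond. The two groups end up on the inner carbons of the diene.

The saddle point and the minima on both sides were optimised at B3LYP-D3(BJ)/def2-SVP. The other two levels are single points on those geometries. The level is B3LYP-D3(BJ)/def2-SVP in the gas phase and the energies are given in electronic energy, unless something else is named; a barrier is counted from the reactant at its lowest located minimum.

What is open: how high is this saddle point above the reactant at each level? How far apart do the levels put it? And where do the products stand at each one?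

Start with the level of the optimisation, where the calculation finds a 42.1 kcal/mol barrier in electronic energy above the reactant at its lowest located minimum at B3LYP-D3(BJ)/def2-SVP in the gas phase. The first single point gives a 49.1 kcal/mol barrier in electronic energy above the reactant at its lowest located minimum at M06-2X/6-311+G(d,p)//B3LYP-D3(BJ)/def2-SVP in the gas phase. The second single point, on the same structures, comes to a 46.2 kcal/mol barrier in electronic energy above the reactant at its lowest located minimum at ωB97X-D/6-311+G(d,p)//B3LYP-D3(BJ)/def2-SVP in the gas phase.

Now the energy of the whole step, from the ring to its two products. The optimisation level has a 5.1 kcal/mol reaction energy in electronic energy between the separate, relaxed molecules of the two sides at B3LYP-D3(BJ)/def2-SVP in the gas phase. The first single point has a 3.4 kcal/mol reaction energy in electronic energy between the separate, relaxed molecules of the two sides at M06-2X/6-311+G(d,p)//B3LYP-D3(BJ)/def2-SVP in the gas phase, and the second has a 2.1 kcal/mol reaction energy in electronic energy between the separate, relaxed molecules of the two sides at ωB97X-D/6-311+G(d,p)//B3LYP-D3(BJ)/def2-SVP in the gas phase.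

Back to the saddle point for the shifts, in the same order of levels. Set against B3LYP-D3(BJ)/def2-SVP, M06-2X/6-311+G(d,p)//B3LYP-D3(BJ)/def2-SVP raises the barrier, counted from the reactant at its lowest located minimum, by 7.0 kcal/mol, both in electronic energy in the gas phase. Next in line, set against B3LYP-D3(BJ)/def2-SVP, ωB97X-D/6-311+G(d,p)//B3LYP-D3(BJ)/def2-SVP raises the barrier, counted from the reactant at its lowest located minimum, by 4.1 kcal/mol, both in electronic energy in the gas phase.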